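Every bond survives the step discussed here, and the form at the end carries the same connections, the same rings and the same substituents as the form at the start. Only the placing of the ring systems relative to each other alters. Compound P, `C1CC(c2[cH:2][c:7]([c:4](OCCCCC)cc2C1(C)C)-[n:3]1[c:5](nc2[c:6]1ccc(c2)C(O)=O)C(F)([F:1])F)(C)C`, turns about N3-C7, and compound Q, `[cH:12]1c(Cl)cc[c:11]([c:20]1-[c:17]1[cH:13]cn[n:19]1[C:14]([F:10])(F)[F:9])[O:15]c1ccc(cc1C#N)S(=O)(Nc1ncsc1)=O`, turns about C20-C17. The step, each time, is a turn about the bond that joins two aromatic rings, through the flat form. Each axis leaves a benzene ring on one side and enters a nitrogen-containing aromatic ring on the other. A neural network potential named OrbMol v2 provided the structures and energies. The partner ring is where the drawings part: compound P enters a benzimidazole at a ring nitrogen, whereas compound Q enters a pyrazole at a ring carbon. Around N3-C7 of compound P, C4 bears an ether oxygen, C2 bears a hydrogen, C5 bears a trifluoromethyl group and C6 belongs to a fused ring. Of the four atoms beside the axis of compound Q, C11 bears an ether oxygen, C12 bears a hydrogen, N19 bears a trifluoromethyl group and C13 bears a hydrogen. The shared feature is the pairing of an ether oxygen on the benzene side with a trifluoromethyl group on the far side; the contrast lies in the remaining flank of the far ring.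

Those flanking atoms are the ones that meet as the rings pass each other. Compound P also carries a pentyl chain on its ether oxygen, a carboxylic acid on the benzimidazole, and a saturated ring with methyl groups fused to its benzene ring. In the flat form of compound P C5 lines up with C2, and C6 with C4. Where C5 of compound P passes C2, the nearest approach is F1···H2 at 2.02 Å. Numbers mean gas-phase electronic energy, counted from the starting minimum. The computation returns a barrier of 25.8 kcal/mol for compound P. A single starting conformer stands behind each barrier. The angle between the two ring planes of compound P moves from about 75° through 12° at the saddle to about 70°. The end minus the start of compound P is 0.1 kcal/mol, too little to call one the lower. The potential imitates ωB97M-V/def2-TZVPD.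

In compound Q the ether oxygen leads on to a benzene ring bearing a nitrile and a sulfonamide, the sulfonamide nitrogen holds a thiazole, and a chlorine stands on the ring carbon next to C12. Going through the plane brings C11 of compound Q past C13 and C12 past N19. Where C11 of compound Q passes C13, O15···H13 closes to 2.14 Å in the transition state. Where C12 of compound Q passes N19, the nearest approach is H12···F9 at 2.15 Å. The path here holds a climb of 8.4 kcal/mol to the saddle point for compound Q and a return barrier of compound Q of 6.4 kcal/mol. Counted from the start, the final form of compound Q is 2.0 kcal/mol higher. The twist of one ring against the other of compound Q reads 1° at the transition state, against about 85° at the start and about 55° at the end. At the saddle point the torsion angle C11-C20-C17-N19 of compound Q comes to -179°. C20-C17 of compound Q goes from 1.48 Å at the start to 1.48 Å in the transition state and to 1.47 Å at the end. The group joined through N19-C14 of compound Q turns as well, and the torsion C17-N19-C14-F10 of compound Q is -178° at the saddle. Each molecule has a single computed transition state here, and others may exist.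

The comparison between the pair rests on those saddle points. Compound P has the higher barrier, 17.4 kcal/mol above that of compound Q. The axes themselves are of unlike kinds, nitrogen to carbon in compound P and carbon to carbon in compound Q, and the substituents further out are unlike as well. These are different molecules, so a gap in barrier need not come from the axis alone.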